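`C[C@H]1[NH:8][C@H:7]1CC=O`

Which bonds have to be made and broken? N8-H7 has to form and C7-H7 has to break, as drawn in `C[C@H]1[NH:8][C@H:7]1CC=O>>C[C@H]1[NH2+:8][C-:7]1CC=O`. A class here gathers steps in which the same bonds change; in this step a hydrogen-nitrogen bond forms and a carbon-hydrogen bond breaks; its fellow members are steps that start from one molecule, from two public data sets, recomputed here. The sorting looks at the changing bonds and at which of them share an atom, at nothing beyond in the molecule; the members hold up to 9 non-hydrogen atoms.

What is the starting molecule? It is an aziridine, a three-membered ring of one nitrogen and two carbons. The nitrogen, N8, bears one hydrogen. One ring carbon, C7, bears H7 and a side chain of two carbons, a methylene group joined to an aldehyde group. The other ring carbon bears a methyl group and a hydrogen. Both ring carbons are drawn as stereocentres.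

Where does the hydrogen go? C7 and N8 are ring neighbours, so H7 passes between two atoms that are already bonded to each other. The reaction has one reactant and one product.

What is new in the product? N8 now bears two hydrogens, the former H7 among them, and a formal positive charge. C7 bears a formal negative charge in place of H7, and its stereo mark is gone from the drawing. The two formal charges stand on adjacent atoms, and the product as drawn is neutral overall.

On geometries from B3LYP-D3(BJ)/def2-SVP throughout: electronic energies in the gas phase, with barriers from the minimum at the reactant end of the path. At B3LYP-D3(BJ)/def2-SVP this step's barrier is 79.0 kcal/mol, at ωB97M-V/def2-TZVP 78.0 kcal/mol: a move by -1.0 kcal/mol. The 223 steps of its class computed alike show -0.8 kcal/mol in the median for that change, eight of ten between -2.2 kcal/mol and +1.9 kcal/mol: this step lies inside that span. Here the allowance outweighs the class's median move, -0.8 kcal/mol; for a next step computed alike expect the barrier at ωB97M-V/def2-TZVP within 2.7 kcal/mol of its barrier at B3LYP-D3(BJ)/def2-SVP plus the class's median: in the class itself that held for eight of ten or more of the steps. With nothing added this step's barriers at B3LYP-D3(BJ)/def2-SVP and at ωB97M-V/def2-TZVP lie 1.0 kcal/mol apart; with the median added the sum reads 78.2 kcal/mol and misses by 0.2 kcal/mol: within the allowance. This step is one of the 223 steps counted.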